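`O=[c:3]1[o:6][n:4][c:1](-[c:5]2ccccc2F)[o:9]1`

The reactant has a five-membered ring with a fluorophenyl group on it. C5 is the aryl carbon that sits on C1, and the fluorine stands on the aryl carbon next to C5. C1 is joined to N4 and O9. N4 is joined in turn to O6. C3 stands between O6 and O9 and carries the carbonyl oxygen. Drawn out, the reaction is `O=[c:3]1[o:6][n:4][c:1](-[c:5]2ccccc2F)[o:9]1>>O=[C:3]=[O:6].Fc1cccc[c:5]1[N:4]=[C:1]=[O:9]`.

As drawn, from left to right, this step is a loss of carbon dioxide from a dioxazolone to an isocyanate (the Lossen type).

C5-N4 forms, while C5-C1, N4-O6 and C3-O9 break. C3 leaves with O6 and the carbonyl oxygen as carbon dioxide. In the isocyanate, N4 is bonded to C5 and C1, and C1 is bonded to O9.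

From these structures the forecaster reasoned that N4-O6 would be the weakest link. It expected N4-O6 and C3-O9 to lengthen together and C5 to stay on C1 up to the transition state. The aryl group should then slide from C1 to N4 as a second stage of the same path. The forecaster concluded that the transition state would be early. It thought this ring type would need moderate heating and guessed a barrier to match.

Now the calculation. Energies are given in electronic energy at B3LYP-D3(BJ)/def2-SVP in the gas phase, unless something else is named, and a barrier is counted from the minimum at the reactant end of the path. By bond order is meant the Wiberg bond order in the IAO basis, by charge the IAO charge.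

C5 and N4 are the pair to watch, and at 1% of the stretch of the path in which the bonds change the electronic energy at B3LYP-D3(BJ)/def2-SVP in the gas phase is 8.6 kcal/mol above the minimum at the reactant end of the path, with C5-N4 at 2.39 Å (bond order 0.01), C5-C1 at 1.50 Å (0.99), N4-O6 at 1.45 Å (0.96), C3-O9 at 1.49 Å (0.86).

Where does the transition state lie? The transition state comes at 35% of the stretch of the path in which the bonds change. The blind forecast that the transition state would be early does not hold: the four forming and breaking bonds have made 45% of their change in bond order at the transition state, on average: by that measure (under 40% early, over 60% late) it is central; where it lies on the way, in per cent of the stretch, is another measure.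

How high is it? The calculation gives a barrier in electronic energy above the minimum at the reactant end of the path at ωB97M-V/def2-TZVP//B3LYP-D3(BJ)/def2-SVP in the gas phase that comes to 42.7 kcal/mol. Beside it stands a barrier in electronic energy above the minimum at the reactant end of the path at B3LYP-D3(BJ)/def2-SVP in the gas phase that comes to 40.0 kcal/mol. The blind forecast of 32.0 kcal/mol for the barrier in electronic energy above the minimum at the reactant end of the path at B3LYP-D3(BJ)/def2-SVP in the gas phase came out 8.0 kcal/mol too low.

Do the bonds change together or one after the other? The blind forecast that N4-O6 would change before C5-C1 along the path holds: along the path C5-C1 lags behind N4-O6. N4-O6 is half changed at 29% of the stretch of the path in which the bonds change, and C5-C1 is half changed at 60% of that stretch. On the shape of the path, the blind forecast that the path would run in two stages does not hold: along the path the bonds change in one stage.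

C5-C1 and C5-N4 are now the bonds to read, and at 49% of the stretch of the path in which the bonds change the electronic energy at B3LYP-D3(BJ)/def2-SVP in the gas phase is 33.5 kcal/mol above the minimum at the reactant end of the path, with C5-N4 at 1.94 Å (bond order 0.40), C5-C1 at 1.57 Å (0.70), N4-O6 at 2.17 Å (0.10), C3-O9 at 2.29 Å (0.08).

The point at 49% of that stretch is not the path's end: its energy stands 82.3 kcal/mol above the minimum at the product end of the path. The step as a whole comes with a -48.8 kcal/mol reaction energy in electronic energy between the minima at the two ends of the path at B3LYP-D3(BJ)/def2-SVP in the gas phase.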